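The bonds to make and break in `CC1([CH3:6])NC[C:9]1=[O:4]>>C[C@@]12NC[C@:9]1([OH:4])[CH2:6]2` are these: C6-C9 and O4-H6 form, C6-H6 breaks, and C9-O4 drops to a single bond. A class means here the same pattern of bonds that form, break or change their order, between the same elements; its members are steps of two public data sets, computed anew.

The reactant `CC1([CH3:6])NC[C:9]1=[O:4]` is a ketone in a four-membered ring of three carbons and one nitrogen. Going round the ring, there is a carbon carrying two methyl groups, then the nitrogen with its one hydrogen, then a methylene group, then the carbonyl carbon C9 with its oxygen O4. C9 is bonded to the carbon with the two methyl groups, and that bond completes the ring. C6 is the carbon of one of those methyl groups, and H6 is one of its three hydrogens. All the reacting atoms therefore lie in one molecule: the methyl group stands on the ring carbon next to C9, and C6 is two bonds away from C9 through that ring carbon. No second molecule is drawn, and the step is an isomerisation, with the same atoms on both sides. The other methyl group, the nitrogen and the ring methylene group keep all their bonds. At the saddle point the reacting atoms C6, H6, O4 and C9 form a ring of four atoms.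

The product is `C[C@]12[CH2:6][C@@:9]1([OH:4])CN2`. New in it is a three-membered ring of C6, C9 and the carbon that carried the two methyl groups, fused on to the four-membered ring, which stays. C9 now bears a hydroxyl group made of O4 and the former H6, and C6 is a methylene group.

Electronic energies in the gas phase, barriers from the minimum at the reactant end of the path; both levels on geometries from B3LYP-D3(BJ)/def2-SVP. This step's barrier is 95.3 kcal/mol at B3LYP/def2-SVP and 95.4 kcal/mol at B3LYP-D3(BJ)/def2-SVP: it moves by +0.1 kcal/mol. Its class, 95 steps computed alike, has a median of -0.5 kcal/mol for that change, with eight of ten from -1.4 kcal/mol to 0.0 kcal/mol: this step lies over the upper end of that span. The class's median move, -0.5 kcal/mol, is small: what counts on a next step of this class computed alike is the allowance: the barrier at B3LYP/def2-SVP with the median added came within 0.9 kcal/mol of the barrier at B3LYP-D3(BJ)/def2-SVP in eight of ten or more of these steps. On this step itself 95.3 kcal/mol with the median added gives 94.8 kcal/mol, 0.6 kcal/mol from the 95.4 kcal/mol at B3LYP-D3(BJ)/def2-SVP: within that allowance; that allowance is the span's longer side: a step can lie beyond the nearer end of the span and within the allowance; without the median added the miss is 0.1 kcal/mol; this step is itself among the 95 steps counted.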